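In `C[N:5]1[C:4](=O)[CH2:9][C@H:2]1CC#N>>C[N:5]=[C:4]=O.N#CC[CH:2]=[CH2:9]`, the bonds that have to break are C9-C4 and C2-N5. C9-C2 rises to a double bond, and N5-C4 rises to a double bond. No bond joins two atoms that stand unbonded in the reactant.

The step drawn here, read from left to right, is a [2+2] cycloreversion of a beta-lactam to an alkene and an isocyanate.

What is the reactant built on? It is one molecule with a four-membered ring of N5, C4, C9 and C2. Going round the ring, N5 is bonded to C4, C4 to C9, C9 to C2, and C2 back to N5. All four of these ring bonds stand among the changes named above.

What sits at the ring atoms? N5 bears a methyl group. C4 bears a carbonyl oxygen, and with N5 it makes up the amide of the ring. C9 is a methylene carbon with two hydrogens. C2 bears one hydrogen and a cyanomethyl side chain, a methylene joined to a cyano group, and as drawn it is the one stereocentre of the molecule. The methyl group, the carbonyl oxygen and the side chain hold none of the bonds that change.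

How do the changes divide the ring? C9-C4 and C2-N5 lie opposite each other and share no atom. With both of them broken, one molecule on the left becomes two on the right, one holding N5 and C4, the other holding C9 and C2.

What is new in these two molecules? In the isocyanate, C4 bears a double bond to N5 and a double bond to oxygen, and N5 bears the methyl group and C4. In the alkene, C9 and C2 share the new double bond: C9 is a terminal methylene, and C2 bears its hydrogen and the side chain, with its stereocentre gone.

Counted from the reactant at its lowest located minimum; in this class one molecule passes through the saddle point; all at B3LYP-D3(BJ)/def2-SVP, geometries and harmonic frequencies too, as an ideal gas at 298.15 K and 1 atm. The Gibbs free energy of activation is the electronic barrier plus the changes in zero-point energy and thermal enthalpy, plus the entropy term, which is minus the temperature times the change in entropy. 57.1 kcal/mol in electronic energy, 53.1 kcal/mol in free energy: a correction of -4.0 kcal/mol. The entropy term alone comes to -1.2 kcal/mol: a single molecule keeps its translation and nearly all its rotation on the way to the saddle point. 43 reactions of the class are counted: their median correction is -3.8 kcal/mol, and four of five run from -4.8 kcal/mol to -2.3 kcal/mol; here it lies inside that range. A margin of 1.5 kcal/mol around the electronic barrier less 3.8 kcal/mol took in at least four in five of these reactions: keep it for a further reaction. 57.1 kcal/mol less 3.8 kcal/mol leaves 53.3 kcal/mol; computed: 53.1 kcal/mol; the gap, 0.2 kcal/mol, lies inside the margin.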